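The bonds to be broken in `C[Si](C)(C)C[C:7]1=[CH:5][C@@H:1](C)[C:9](=[O:2])[CH2:8]1>>C[Si](C)(C)C[C:7](/[CH:5]=[CH:1]/C)=[CH2:8].[C-:9]#[O+:2]` are C1-C9 and C8-C9, and no bond between separate atoms has to be made. Read label by label, the five-membered ring of the reactant runs C1, C5, C7, C8, C9 and back to C1. C9 is the ketone carbon, doubly bonded to O2, and its two ring neighbours are C1 and C8. C1 carries a methyl group and one hydrogen and is the stereocentre of the ring. C8 is a methylene carbon. C5 and C7 are the two alkene carbons: C5 bears one hydrogen and C7 bears the trimethylsilylmethyl group. That group stands outside the ring, and its silicon and three methyl groups keep all their bonds.

Cutting both bonds at C9 removes C9 and O2 as one unit, a molecule of carbon monoxide. This leaves the four-carbon chain C1, C5, C7, C8, whose end atoms C1 and C8 have each given up a bond. The chain rearranges its double bond to make up for this. C1-C5 rises to a double bond, C7-C8 rises to a double bond, and C5-C7 drops to a single bond. The product is a diene with a terminal methylene at C8, the silylmethyl branch at C7 and the methyl group at C1. As drawn, that methyl group and C7 stand trans across C1-C5, and the stereocentre at C1 is gone. No hydrogen changes its carbon. In the small fragment, C9-O2 rises to a triple bond, with a formal negative charge on C9 and a formal positive charge on O2. One molecule has become two. How high is the barrier of this step?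

Each number in a solvent rests on single points at the gas-phase geometries, in electronic energy at B3LYP-D3(BJ)/def2-SVP, and is set against the gas phase; the barrier is counted from the minimum at the reactant end of the path; up to 0.5 kcal/mol counts as about the same. For the loss of carbon monoxide from this ring the calculation gives a barrier of 50.6 kcal/mol in the gas phase. The structure at that barrier lies on the way from the drawn ketone to the diene and carbon monoxide. In the conductor-like model acetonitrile raises the barrier by 2.2 kcal/mol and toluene raises it by 1.2 kcal/mol. In SMD acetonitrile raises the barrier by 3.5 kcal/mol and toluene raises it by 2.9 kcal/mol. For toluene SMD leaves the barrier 1.7 kcal/mol above the conductor-like model's, the larger of the two gaps between the models. By charge is meant the IAO charge. The labelled atoms are the ring carbons C1, C5, C7, C8 and C9 and the ketone oxygen O2, and the bonds that change at them are C1-C9 and C8-C9, which break, C1-C5 and C7-C8, which rise to double bonds, C9-O2, which rises to a triple bond, and C5-C7, which drops to a single bond. Signs aside, the labelled atoms bear 0.39 e less charge at the transition state than at the reactant end of the path. Take 100 steps computed alike whose labelled atoms bear over 0.10 e less charge, signs aside, at the transition state: acetonitrile in the conductor-like model lowers the barrier in 31 of them, leaves it about the same in 35 and raises it in 34; this step is among the 34 with the higher barrier; in SMD acetonitrile raises this step's barrier.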